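Notes to self, starting at the reactant end of the path, where every bond is still as drawn. The step: `CC(=O)C[C@:4]1([N:1](C)C)[N:8]=[N:2]1>>CC(=O)C[C:4][N:1](C)C.[N:8]#[N:2]`. The step drawn here, read from left to right, is a loss of dinitrogen from a diazirine to a carbene.

Take the reactant, `CC(=O)C[C:4]1([N:1](C)C)[N:8]=[N:2]1`, atom by atom. C4 has four bonds: two into a three-membered ring, to N8 and to N2, one to N1, and one to a methylene carbon. N8 and N2 complete that ring, and a double bond is drawn between them. N1 is the nitrogen of the dimethylamino group, with its two methyl groups. The methylene carbon leads on to a ketone carbonyl, which ends in a methyl group.

On the right of the arrow stand two species, `CC(=O)C[C:4][N:1](C)C` and `[N:8]#[N:2]`. Comparing the two sides, two bonds break, C4-N8 and C4-N2, and both lie in the ring, so the ring is gone on the right. C4 keeps two bonds, to N1 and to the methylene carbon. N8 and N2 leave as one molecule, drawn with a triple bond between them. No bond between previously unbonded atoms is drawn, and the ketone chain and the methyl groups on N1 are drawn alike on both sides.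

Two things to pin down from here are the position of the transition state and its height. Conventions for these notes: what follows is electronic energy at B3LYP-D3(BJ)/def2-SVP in the gas phase wherever nothing else is named, with each barrier counted from the minimum at the reactant end of the path. Also, the bond orders are of Wiberg's kind, in the IAO basis.

Where does the transition state lie on the way from the ring to the two species on the right? The transition state lies at 22% of the stretch of the path in which the bonds change. Look at C4, N8 and N2 there: at 22% of the stretch of the path in which the bonds change the electronic energy at B3LYP-D3(BJ)/def2-SVP in the gas phase is 16.5 kcal/mol above the minimum at the reactant end of the path, with C4-N8 at 1.64 Å (bond order 0.77), C4-N2 at 1.96 Å (0.53).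

How high is that transition state? The climb to it comes out as a 16.5 kcal/mol barrier in electronic energy above the minimum at the reactant end of the path at B3LYP-D3(BJ)/def2-SVP in the gas phase, with a 19.4 kcal/mol barrier in electronic energy above the minimum at the reactant end of the path at ωB97M-V/def2-TZVP//B3LYP-D3(BJ)/def2-SVP in the gas phase beside it.

How far have C4-N8 and C4-N2 moved by then, counted as a pair? The two breaking bonds have made 30% of their change in bond order at the transition state, on average: by that measure (under 40% early, over 60% late) it is early; where it lies on the way, in per cent of the stretch, is another measure. The path runs in one stage.

In the last part of the stretch, how far do N8 and N2 stand from C4? At 98% of the stretch of the path in which the bonds change the electronic energy at B3LYP-D3(BJ)/def2-SVP in the gas phase is 13.6 kcal/mol below the minimum at the reactant end of the path, with C4-N8 at 2.57 Å (bond order 0.06), C4-N2 at 2.81 Å (0.04).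

At 98% of that stretch the path is not yet at its end: the energy there lies 4.9 kcal/mol above the minimum at the product end of the path. For the whole step the calculation finds a reaction energy in electronic energy between the minima at the two ends of the path at B3LYP-D3(BJ)/def2-SVP in the gas phase that comes to -18.5 kcal/mol.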